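Student: How does `CC(/C=C/O)=C\N` close to the cyclobutene `CC1=C[C@@H](O)[C@@H]1N`, and how high is the climb along the way?

Tutor: Let us start with what the drawing shows. The labelled reaction is `C[C:4](/[CH:5]=[CH:6]/O)=[CH:8]\N>>C[C:4]1=[CH:5][C@@H:6](O)[C@@H:8]1N`. The reacting atoms make a chain of four carbons: C8, C4, C5, C6. C8 carries the amino group, C6 carries the hydroxyl group, and C4 carries a methyl group. C5 has only a hydrogen. The two ends of the chain are not bonded in the reactant, and in the product they are, so C6-C8 forms and a ring of four atoms closes. Within the chain, C4-C8 drops to a single bond, C6-C5 drops to a single bond, and C4-C5 rises to a double bond. Both ends become saturated carbons, each with its heteroatom group still attached.

What would one expect from the structures alone? A forecaster who saw no number reasoned that the chain gives up its conjugation to become a small ring, and it reasoned that the closure should therefore cost energy overall. It expected the amino and hydroxyl groups at the two ends to take something off the barrier, while the methyl group should matter hardly at all. The forecaster reasoned that the cost builds only as the two ends come near each other, so the transition state should look like the product. The forecaster pictured the motion as one continuous twist and closure over one saddle, so the path should show no intermediate stop.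

Now we walk the path, and two conventions come before any number. For energies, barriers are counted from the minimum at the reactant end of the path; unless something else is named they are given in electronic energy, in the gas phase, at B3LYP-D3(BJ)/def2-SVP. For bonding, bond orders are Wiberg bond orders in the IAO basis and charges are IAO charges.

Look at the distance between the two chain ends at the start of the stretch: 1% into the stretch of the path in which the bonds change, the electronic energy at B3LYP-D3(BJ)/def2-SVP in the gas phase stands at 13.2 kcal/mol above the minimum at the reactant end of the path; C6-C8 is 2.59 Å long (bond order 0.11).

Where does the top lie? The calculation finds that the transition state lies at 58% of the stretch of the path in which the bonds change. The height there comes out as a barrier of 33.7 kcal/mol in electronic energy above the minimum at the reactant end of the path at B3LYP-D3(BJ)/def2-SVP in the gas phase. The single-point calculation on the same geometries gives a barrier of 33.1 kcal/mol in electronic energy above the minimum at the reactant end of the path at ωB97M-V/def2-TZVP//B3LYP-D3(BJ)/def2-SVP in the gas phase. On the height, the blind forecast of 38.0 kcal/mol for the barrier in electronic energy above the minimum at the reactant end of the path at B3LYP-D3(BJ)/def2-SVP in the gas phase came out 4.3 kcal/mol too high.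

How far has the new bond come at that place? The calculation finds that C6-C8 is half changed at 57% of the stretch of the path in which the bonds change. On the position of the saddle, the blind forecast that the transition state would be late does not hold: judged by how far the bond changes have come, the transition state is central.

Next, look at the same two atoms at the product end of the stretch, where the ring has its four members: 98% into the stretch of the path in which the bonds change, the electronic energy at B3LYP-D3(BJ)/def2-SVP in the gas phase stands at 20.5 kcal/mol above the minimum at the reactant end of the path; C6-C8 is 1.64 Å long (bond order 0.88).

What remains is the form of the path as a whole: the blind forecast that the path would run in one stage holds: the path runs in one stage.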